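Question: how high is the barrier of the ring closure below, and what number does it take with each starting point, level and medium the calculation offers?

The reaction as drawn is `C/[N:4]=[CH:5]/[CH-:1][N+:3]#[C:8]c1ccccc1>>C[n:4]1[cH:5][cH:1][n:3][c:8]1-c1ccccc1`. A methyl group sits on N4 and a phenyl ring sits on C8, and these are the two atoms that become bonded. N4 is joined by a double bond to C5, and C5 is joined to C1. C1 carries the formal negative charge and is bonded to N3, which carries the formal positive charge. C8-N3 is drawn as a triple bond. The new bond C8-N4 forms, and the chain of N4, C5, C1, N3 and C8 closes. The product is drawn with a five-membered ring that bears the methyl group and the phenyl ring, and it has no formal charges.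

The step drawn here, read from left to right, is a ring closure of a C-imidoyl nitrile ylide to an imidazole.

Two questions are open. How high does the saddle point on the way to C8-N4 lie, and what becomes of that number when the starting point, the level or the medium is changed?

The level is ωB97M-V/def2-TZVP//B3LYP-D3(BJ)/def2-SVP in the gas phase, the energies are given in electronic energy and a barrier is counted from the reactant at its lowest located minimum, unless something else is named. For this closure, the calculation arrives at a barrier that comes to 2.4 kcal/mol above the reactant at its lowest located minimum, in electronic energy at ωB97M-V/def2-TZVP//B3LYP-D3(BJ)/def2-SVP in the gas phase.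

From where is the barrier counted? One molecule reacts here, so the count starts from that molecule. The reactant also has a minimum at its end of the path, and from that minimum the path shows a barrier that comes to 2.4 kcal/mol above the minimum at the reactant end of the path, in electronic energy at ωB97M-V/def2-TZVP//B3LYP-D3(BJ)/def2-SVP in the gas phase.

What do other levels give on the same geometries? One set of structures, the saddle point and the minima on both sides as optimised at B3LYP-D3(BJ)/def2-SVP, gives a barrier in electronic energy above the reactant at its lowest located minimum in the gas phase of 2.0 kcal/mol at B3LYP-D3(BJ)/def2-SVP, 2.2 kcal/mol at B3LYP-D3(BJ)/def2-TZVP, 1.9 kcal/mol at M06-2X/def2-TZVP, 2.7 kcal/mol at ωB97X-D/def2-TZVP and 2.4 kcal/mol at ωB97M-V/def2-TZVP. Each can be held against the level of the geometries. Set against B3LYP-D3(BJ)/def2-SVP, B3LYP-D3(BJ)/def2-TZVP//B3LYP-D3(BJ)/def2-SVP moves the barrier, counted from the reactant at its lowest located minimum, by 0.2 kcal/mol: the two values count as about the same; both barriers are in electronic energy in the gas phase. Next, set against B3LYP-D3(BJ)/def2-SVP, M06-2X/def2-TZVP//B3LYP-D3(BJ)/def2-SVP moves the barrier, counted from the reactant at its lowest located minimum, by 0.1 kcal/mol: the two values count as about the same; both barriers are in electronic energy in the gas phase. Then, set against B3LYP-D3(BJ)/def2-SVP, ωB97X-D/def2-TZVP//B3LYP-D3(BJ)/def2-SVP moves the barrier, counted from the reactant at its lowest located minimum, by 0.7 kcal/mol: the two values count as about the same; both barriers are in electronic energy in the gas phase.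

The last question concerns the medium. Going from the gas phase to a conductor-like polarizable continuum model of acetonitrile at B3LYP-D3(BJ)/def2-SVP, in electronic energy, moves the barrier, counted from the reactant at its lowest located minimum, by 0.9 kcal/mol: the two values count as about the same. With the second model of that solvent, going from the gas phase to the SMD (solvation model based on density) continuum model of acetonitrile at B3LYP-D3(BJ)/def2-SVP, in electronic energy, moves the barrier, counted from the reactant at its lowest located minimum, by 0.9 kcal/mol: the two values count as about the same. A different solvent comes next: going from the gas phase to a conductor-like polarizable continuum model of toluene at B3LYP-D3(BJ)/def2-SVP, in electronic energy, moves the barrier, counted from the reactant at its lowest located minimum, by 0.5 kcal/mol: the two values count as about the same. Its second model completes the set: going from the gas phase to the SMD (solvation model based on density) continuum model of toluene at B3LYP-D3(BJ)/def2-SVP, in electronic energy, moves the barrier, counted from the reactant at its lowest located minimum, by 0.5 kcal/mol: the two values count as about the same.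

Where does the step lead? It ends at `Cn1ccnc1-c1ccccc1`. The step has a reaction energy of -58.1 kcal/mol between the minima at the two ends of the path, in electronic energy at B3LYP-D3(BJ)/def2-SVP in the gas phase. The closure has a reaction energy of -66.0 kcal/mol between the minima at the two ends of the path, in electronic energy at ωB97M-V/def2-TZVP//B3LYP-D3(BJ)/def2-SVP in the gas phase.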